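Bonds to make and break in `C/[C:3](N)=[C:5](\N)[C:8](N)=[C:1](N)N>>C[C@:3]1(N)[C:1](N)(N)[C:8](N)=[C:5]1N`: C1-C3, C8-C1, C8-C5 and C5-C3, all on one chain of four carbons. The steps of one class all share one pattern of changing bonds between the same elements; in this step a carbon-carbon bond forms, a carbon-carbon single bond becomes a double bond and two carbon-carbon double bonds become single bonds; the members are steps that start from one molecule, taken from a public data set and computed anew. Membership goes by the changing bonds and by which of them share an atom, not by what else the molecule bears; the largest member has 10 non-hydrogen atoms. The reactant is a neutral open-chain conjugated diene with the carbons linked in the sequence C1, C8, C5, C3, and C1 and C3 as its two ends, three bonds apart. C1 carries two amino groups and is double-bonded to C8. C8 carries one amino group. C5 carries one amino group and is double-bonded to C3. C3 carries one amino group and one methyl group, and that methyl carbon is the one carbon outside the chain. None of the four chain carbons bears a hydrogen, and the heavy atoms come to five carbons and five nitrogens. The double bond between C5 and C3 has a defined geometry as drawn: the methyl group on C3 and the amino group on C5 stand on the same side of it, which leaves the amino group on C3 on the same side as C8. The two ends join: C1-C3 forms. C8-C1 drops to a single bond. C5-C3 drops to a single bond. C8-C5 rises to a double bond. The product, `C[C@@:3]1(N)[C:5](N)=[C:8](N)[C:1]1(N)N`, is a cyclobutene, a four-membered carbon ring with C1-C3 as its new bond and C8-C5 as its new double bond. C1 is now a saturated ring carbon with two amino groups, and C3 a saturated ring carbon with an amino group and a methyl group, drawn as a stereocentre of one configuration. In this class one molecule passes through the saddle point; its barriers here are measured from the minimum at the reactant end of the path, at B3LYP-D3(BJ)/def2-SVP, gas phase, on that level's own geometries and harmonic frequencies. No vibration is ever at rest; what all of them keep at absolute zero is the zero-point energy, and its change enters the barrier. The electronic barrier of this step, 47.9 kcal/mol, becomes 46.0 kcal/mol with zero-point energy: the correction amounts to -1.9 kcal/mol. The class is counted over 344 steps: their median correction is -1.3 kcal/mol, and four in five of them fall between -1.8 kcal/mol and -0.8 kcal/mol; the step told here lies under that range. The rule to carry over: electronic barrier less 1.3 kcal/mol gives the barrier with zero-point energy, within 0.5 kcal/mol for at least four in five counted steps. For this step the median correction gives 46.6 kcal/mol, the computed barrier 46.0 kcal/mol: a gap of 0.6 kcal/mol, outside the margin.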